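Two bonds have to be made and one broken in `[CH:8]#[CH:4].c1coc(O[BH:5]Oc2ccco2)c1>>c1coc(O[B:5](Oc2ccco2)[CH:8]=[CH2:4])c1`: C8-B5 and C4-H5 form, and B5-H5 breaks. The step drawn here, read from left to right, is a hydroboration of an alkyne by a free monomeric borane, boron and hydrogen adding to one side over four centres. The alkyne, `[CH:8]#[CH:4]`, has two carbons, C8 and C4, joined by a triple bond, and each of them bears one hydrogen and no other group. The two ends are alike as drawn, and the labels alone tell them apart: the end that takes boron is C8, the end that takes hydrogen is C4. The borane, `[BH:5](Oc1ccco1)Oc1ccco1`, has a three-coordinate boron, B5, bearing H5 and two oxygens. Each of these oxygens leads on to a furan ring, a five-membered ring with one ring oxygen, and joins it at the ring carbon next to that ring oxygen. The two oxygen substituents on B5 are the same as drawn. Neither molecule bears a formal charge. The product, `[CH2:4]=[CH:8][B:5](Oc1ccco1)Oc1ccco1`, is new in its vinyl group on boron: C8 now bears B5 and one hydrogen, C4 bears two hydrogens, the former H5 among them, and C8-C4 is a double bond where the alkyne had a triple bond. B5 now has three substituents of another kind, one carbon and two oxygens. Both barriers are electronic energies in the gas phase, counted from the separated molecules, on geometries from B3LYP-D3(BJ)/def2-SVP. This step's barrier is 27.0 kcal/mol at B3LYP/def2-SVP and 21.9 kcal/mol at B3LYP-D3(BJ)/def2-SVP: it moves by -5.1 kcal/mol. In its class, 126 steps computed alike, the same change comes to -6.3 kcal/mol in the median and to between -8.4 kcal/mol and -5.3 kcal/mol in eight of ten: this step lies over the upper end of that span. The class's median added to the barrier at B3LYP/def2-SVP estimates the barrier at B3LYP-D3(BJ)/def2-SVP for a next step computed alike, 2.1 kcal/mol being the allowance: among the steps counted the allowance covered eight of ten or more. Taken as it is, this step's barrier at B3LYP/def2-SVP misses the one at B3LYP-D3(BJ)/def2-SVP by 5.1 kcal/mol; with the median added the sum reads 20.7 kcal/mol and misses by 1.2 kcal/mol: within the allowance; the allowance is the greater distance from the median to an end of the span, so a step past the end nearer the median may still lie within it. This step is one of the 126 steps counted.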